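Here is the reaction as drawn, read from left to right: `CC/[N:4]=[C:8](\C)[O:9][C:7](=O)C#N>>CC[N:4]([C:8](C)=[O:9])[C:7](=O)C#N`. As drawn, from left to right, this step is a Mumm rearrangement. Start with what you can read off the drawing. What sits on N4? An ethyl group, and a double bond to C8. And on C8? A methyl group and O9, an oxygen joined by a single bond. O9 carries C7, a carbonyl carbon whose other substituent is a cyano group. What kind of molecule is this, then? An open-chain isoimide, in which the reacting atoms run N4, C8, O9, C7 along one chain. Which bonds does the drawing change? N4-C7 forms, and O9-C7 breaks. What about the two bonds at C8? C8-O9 rises to a double bond, and C8-N4 drops to a single bond. What stands on the right? An imide: N4 bears the ethyl group, C8 and C7, and O9 is now the carbonyl oxygen on C8. In this class one molecule passes through the saddle point; level, geometries and harmonic frequencies: B3LYP-D3(BJ)/def2-SVP, gas phase; both barriers count from the reactant at its lowest located minimum. Vibrations keep half a quantum each even at absolute zero: the zero-point energy; its change on the way to the saddle point goes into the barrier. -0.7 kcal/mol: that is the correction of this step, whose barrier is 16.0 kcal/mol in electronic energy and 15.3 kcal/mol with zero-point energy. Four in five of 155 counted steps of the class show a correction from -1.1 kcal/mol to -0.6 kcal/mol, median -0.8 kcal/mol; this step's correction lies inside that range. To estimate a further step of this class, take 0.8 kcal/mol off its electronic barrier and expect to be within 0.3 kcal/mol, as for at least four in five counted steps. Tried on this step: 16.0 kcal/mol with 0.8 kcal/mol taken off comes to 15.2 kcal/mol; the calculation gives 15.3 kcal/mol: 0.1 kcal/mol off, inside the margin.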